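The labels to watch in `C[C@@]1(c2ccc(OC(F)(F)F)cc2)C[C@](c2ccccn2)([OH:1])CO1.Cn1cc[n+:2]([C:5](C)=O)c1.CC(=O)[O-:7]>>C[C@@]1(c2ccc(OC(F)(F)F)cc2)C[C@](c2ccccn2)([O:1][C:5](C)=O)CO1.CC(=O)[OH:7].Cn1cc[n:2]c1` are O1-C5, H1-O7, C5-N2 and O1-H1. O1-C5 and H1-O7 form, while C5-N2 and O1-H1 break. What happens here is an acyl transfer from an acyl imidazolium ion to an alcohol, with a carboxylate taking the proton.

O1 is the hydroxyl oxygen of the substrate, `C[C@@]1(c2ccc(OC(F)(F)F)cc2)C[C@@]([OH:1])(c2ccccn2)CO1`, and H1 is the hydrogen it carries. The carbon bearing O1 belongs to a five-membered ring with one ring oxygen, and it also carries a pyridine ring, joined through the carbon next to the pyridine nitrogen. C5 is the carbonyl carbon of the acetyl methylimidazolium, `C[C:5](=O)[n+:2]1ccn(C)c1`. It carries a methyl group and the carbonyl oxygen, and its third neighbour is N2, the ring nitrogen drawn with the formal positive charge. O7 is an oxygen of the acetate, `CC(=O)[O-]`, and bears the formal negative charge.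

Two questions about the transition state are open. How close does O1 stand to C5 there, with N2 attached to C5? And where does H1 stand between O1 and O7?

The comparison begins with C5-N2 at 1.46 Å at the reactant end and O1-H1 at 1.00 Å in the path's first minimum. The counterparts for the new bonds are O1-C5 at 1.34 Å at the product end and H1-O7 at 1.00 Å at the end of the path. Between those two pictures lies the computed structure with O1-C5 of length 1.81 Å and H1-O7 at 1.04 Å and C5-N2 at 1.54 Å and O1-H1 at 1.50 Å at the transition state.

Distances alone leave open how far each bond has changed. The Wiberg bond orders were taken from GFN2-xTB. Around C5, the computation finds a bond order of 0.47 for O1-C5 in the transition state and a bond order of 0.78 for C5-N2. Around H1, the corresponding values are a bond order of 0.68 for H1-O7 and a bond order of 0.15 for O1-H1.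

What remains is the energy. Counting starts at the reactant-side minimum, with gas-phase electronic energy; in that minimum the molecules form one complex. Behind structures and energies stands a neural network potential named OrbMol v2. The potential aims to copy ωB97M-V with def2-TZVPD. Electronic energies were corrected by a small network taught on similar steps at the potential's target DFT level. How high is the step? The calculation arrives at a barrier of 10.8 kcal/mol. And where does the step finish? Its balance comes out as a -18.0 kcal/mol reaction energy from the first minimum to the last, with the products together as one complex. A single arrangement and conformer of the partners was followed, and a lower one may exist. Zero-point energy is not part of the electronic energies, while a hydrogen moves in this step. A hydrogen bond that is not drawn joins the former H1 to N2 at the end. The path ends with the imidazole off the carbon, and a shallow adduct in between cannot be ruled out at the reference level.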